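I am stuck on this step, `C1CCC([C:7](=[O:6])[SiH3:5])C1>>C1CCC([C:7][O:6][SiH3:5])C1`: which bonds change, and how high is its barrier?

Let us read the drawing first, and take the atoms one at a time. The ring in both structures is a cyclopentane ring of five carbons. On the left, C7 hangs on that ring, and it also carries O6 through a double bond and Si5 through a single bond. Si5 bears three hydrogens. On the right, Si5 sits on O6, O6 sits on C7, and C7 keeps only the ring and O6 as partners. So Si5-C7 breaks, Si5-O6 forms, and C7-O6 drops to a single bond. The step drawn here, read from left to right, is a 1,2-shift of silicon from carbon to oxygen in an acylsilane.

Before any numbers, let us hear what someone would expect from the structures alone. The forecaster reasoned that silicon would accept extra coordination from the neighbouring oxygen. It expected Si5-O6 to change before Si5-C7. It reasoned that the weak carbon-silicon bond would release once the oxygen contact stood. The forecaster thought that the carbene on the right would stay higher in energy than the carbonyl on the left, and it expected a late transition state. The forecaster judged that the new silicon-oxygen bond would pay back the lost carbonyl pi bond only in part. It expected one smooth stage through a single transition state.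

Now for the calculation, where two conventions come first. Barriers are counted from the minimum at the reactant end of the path; unless something else is named they are given in electronic energy, in the gas phase, at B3LYP-D3(BJ)/def2-SVP. Bond orders are Wiberg bond orders in the IAO basis.

Let us follow the reaction from the reactant end onward. Where does the transition state lie? The transition state lies at 46% of the stretch of the path in which the bonds change. Take Si5-O6 and Si5-C7: 46% into the stretch of the path in which the bonds change, the electronic energy at B3LYP-D3(BJ)/def2-SVP in the gas phase stands at 37.0 kcal/mol above the minimum at the reactant end of the path; Si5-O6 is 1.81 Å long (bond order 0.47), Si5-C7 is 2.07 Å long (0.46). The blind forecast that the transition state would be late does not hold: judged by how far the bond changes have come at the transition state, 59% on average (under 40% early, over 60% late), the transition state is central; the per cent of the stretch says where it lies on the way, which is another measure.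

Do Si5-O6 and Si5-C7 change in one go, or one after the other? The blind forecast that Si5-O6 would change before Si5-C7 along the path stays open: the calculation does not settle it.

How high is the climb, then? The calculation gives a barrier of 29.7 kcal/mol in electronic energy above the minimum at the reactant end of the path at ωB97M-V/def2-TZVP//B3LYP-D3(BJ)/def2-SVP in the gas phase. The path's own figure is a barrier of 37.0 kcal/mol in electronic energy above the minimum at the reactant end of the path at B3LYP-D3(BJ)/def2-SVP in the gas phase. Concerning that height, the blind forecast of 28.0 kcal/mol for the barrier in electronic energy above the minimum at the reactant end of the path at B3LYP-D3(BJ)/def2-SVP in the gas phase came out 9.0 kcal/mol too low.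

As for the shape of the profile, the blind forecast that the path would run in one stage holds: the path runs in one stage.

Then look again at Si5-O6 and Si5-C7: 74% into the stretch of the path in which the bonds change, the electronic energy at B3LYP-D3(BJ)/def2-SVP in the gas phase stands at 36.1 kcal/mol above the minimum at the reactant end of the path; Si5-O6 is 1.76 Å long (bond order 0.59), Si5-C7 is 2.26 Å long (0.26). The step as a whole carries a 34.5 kcal/mol reaction energy in electronic energy between the minima at the two ends of the path at B3LYP-D3(BJ)/def2-SVP in the gas phase.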